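Which bonds have to be made and broken in `Fc1cccc([C:9](=[O:5])[N-:7][N+:4]#[C:3]c2ccccc2)c1>>Fc1cccc(-[c:9]2[o:5][c:3](-c3ccccc3)[n:4][n:7]2)c1`, and what stands on each side of this step?

The step drawn here, read from left to right, is a ring closure of an N-acyl nitrile imine to a 1,3,4-oxadiazole.

One bond has to be made, C3-O5, and it joins the carbon at one end of the open chain to the oxygen at the other end. No bond is drawn as broken; the atoms on the left are all the atoms on the right, so one molecule becomes one molecule. The reactant, `[O:5]=[C:9]([N-:7][N+:4]#[C:3]c1ccccc1)c1cccc(F)c1`, is an open chain with two formal charges: N7 bears the negative one and N4 the positive one. The product, `Fc1cccc(-[c:9]2[n:7][n:4][c:3](-c3ccccc3)[o:5]2)c1`, carries no formal charge and has a five-membered ring of one oxygen, two nitrogen and two carbon atoms. The drawn bond orders in that ring differ from those of the chain as well. C9-O5, a double bond in the reactant, drops to a single bond in the ring. N7-C9, a single bond in the reactant, rises to a double bond. C3-N4, a triple bond in the reactant, becomes a double bond in the ring when the ring is written with alternating bonds. C3 bears a plain phenyl ring. C9 bears a phenyl ring with a fluorine at the meta position.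

In this class one molecule becomes another; everything here is at B3LYP-D3(BJ)/def2-SVP in the gas phase, the geometries and harmonic frequencies too; a reaction energy here is the product side's energy less the reactant side's, taken between the reactant and the product, each at its lowest located minimum. This step's reaction energy: -31.7 kcal/mol in electronic energy, -30.2 kcal/mol with zero-point energy; the correction is +1.5 kcal/mol. Zero-point energy is what vibrations hold even at absolute zero; the number of molecules stays the same, so no free motion is traded for vibration: the correction comes from vibrations that have grown stiffer or softer. Over all 14,077 computed steps in which one molecule becomes another, whatever their class, none larger than 26 non-hydrogen atoms, the corrections have their median at 0.0 kcal/mol; -0.9 kcal/mol to +1.8 kcal/mol holds four in five; where no class is known, nothing is added to the electronic reaction energy; keep a margin of 1.8 kcal/mol. +1.6 kcal/mol is the median correction of 134 counted steps of this one class; four in five of them lie from +1.5 kcal/mol to +1.9 kcal/mol; this step lies at the lower end of that range. On a further step of the class the estimate of the reaction energy with zero-point energy is its electronic reaction energy plus 1.6 kcal/mol, give or take 0.3 kcal/mol, that range's farthest reach from its median; both margins are on the correction between the two kinds of energy, neither on the level's own error. This step by the coarser rule: -31.7 kcal/mol unchanged, against -30.2 kcal/mol from the calculation, a gap of 1.5 kcal/mol, inside that rule's margin of 1.8 kcal/mol. The class's rule yields -31.7 kcal/mol plus 1.6 kcal/mol, that is -30.1 kcal/mol, and leaves 0.1 kcal/mol to the computed -30.2 kcal/mol: inside the class's margin of 0.3 kcal/mol; here the class's rule comes nearer. With the geometries unchanged, a better level, ωB97M-V/def2-TZVP, gives this step an electronic reaction energy of -40.2 kcal/mol.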